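Start with the groups at the reacting atoms, as drawn: `CO[C:4](=O)[CH-:8][N+:5](C)(C)[CH2:6][C:3](OC(F)(F)F)=[CH2:1]>>CO[C:4](=O)[C@H:8]([CH2:1][C:3](OC(F)(F)F)=[CH2:6])[N:5](C)C`. The step drawn here, read from left to right, is a [2,3]-sigmatropic rearrangement of an allylic sulfonium or ammonium ylide.

The reactant carries a negative and a positive formal charge on neighbouring atoms. The negative charge stands on C8, a carbon with one hydrogen that is joined to the carbonyl carbon C4 of a methyl ester. The positive charge stands on N5, a nitrogen with four carbon substituents: two methyl groups, C8 and the methylene carbon C6. C6 is bonded to C3, and C3 is doubly bonded to the terminal methylene carbon C1. C3 is the middle carbon of this allyl unit, and it also bears a trifluoromethoxy group through oxygen.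

One bond forms and one breaks. C1-C8 forms, joining the negatively charged carbon to the terminal methylene of the alkene. C6-N5 breaks, taking the nitrogen off the other end of the allyl unit. C1-C3 drops to a single bond, and C3-C6 rises to a double bond.

The product has no formal charges, and N5 is now a neutral dimethylamino nitrogen. C8 is a stereocentre as drawn, bearing hydrogen, the ester group, N5 and C1. C1 is now a methylene link between C8 and C3, and C6 is the new terminal methylene of the alkene.

Gas phase, electronic energies, barriers from the reactant at its lowest located minimum; the geometries come from B3LYP-D3(BJ)/def2-SVP. This step's barrier is 15.4 kcal/mol at M06-2X/def2-TZVP and 15.6 kcal/mol at ωB97M-V/def2-TZVP: it moves by +0.2 kcal/mol. In its class 67 steps are computed alike, median move +0.9 kcal/mol; between +0.5 kcal/mol and +1.5 kcal/mol fall eight of ten moves: this step lies under the lower end of that span. Take what M06-2X/def2-TZVP gives for the barrier of a next step computed alike, add the class's median, and the result estimates the ωB97M-V/def2-TZVP barrier within an allowance of 0.6 kcal/mol: it held in eight of ten or more of these steps. If nothing is added, this step's barrier at M06-2X/def2-TZVP is 0.2 kcal/mol off the one at ωB97M-V/def2-TZVP; with the median added the sum reads 16.3 kcal/mol and misses by 0.7 kcal/mol: outside the allowance; for this one step adding the median widens the miss. The 67 steps counted include this step.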